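Student: In this step, which of the new bonds has come further at the transition state?

Tutor: Let us start from the drawing, `Fc1cc(F)cc([C:1]#[CH:2])c1.C[B:4](Cl)[Cl:9]>>C[B:4](Cl)/[CH:2]=[C:1](/c1cc(F)cc(F)c1)[Cl:9]`. As drawn, from left to right, this step is a haloboration of an alkyne, boron and the halogen adding to one side over four centres. To name the players, partner A is `[CH:2]#[C:1]c1cc(F)cc(F)c1`, which bears C1 and C2, and partner B is `C[B:4](Cl)[Cl:9]`, which bears B4 and Cl9.

Now read the structures. C1 carries the difluorophenyl ring, with its two fluorine atoms, and C2 carries a hydrogen. B4 carries a methyl group and two chlorine atoms: Cl9, and a second one that stays on boron in the product. Two bonds form, C2-B4 and C1-Cl9, and one breaks, B4-Cl9. The bond between C1 and C2 is drawn triple on the left and double on the right. So the open questions are these. Does Cl9 reach C1 while it is still held by B4? Which partner gives electrons? And what does it cost to bend each partner into shape?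

Take the geometry next. The optimised saddle point has lengths of 1.65 Å for C2-B4 and 2.46 Å for C1-Cl9 and 2.01 Å for B4-Cl9 at the transition state. For comparison, the two new bonds end with C2-B4 measuring 1.55 Å at the product end of the path and C1-Cl9 measuring 1.75 Å, and the bond that breaks starts from B4-Cl9 measuring 1.77 Å at the reactant end of the path.

To say how far each bond has come, we need a scale, and the charges are IAO charges and the bond orders are of Wiberg's kind, in the IAO basis, at B3LYP-D3(BJ)/def2-SVP. On that scale, C2-B4 stands at 71% of its change in bond order at the transition state, while C1-Cl9 stands at 24% of its change in bond order, and B4-Cl9 stands at 40% of its change in bond order. That gives the answer to your question: at the transition state, C2-B4 is further along than C1-Cl9. As for the migrating chlorine, at the transition state, C1-Cl9 is less advanced than B4-Cl9. The carbon-carbon link at this point is C2-C1 with a bond order of 2.09 at the transition state. Overall, the three forming and breaking bonds have made 45% of their change in bond order on average, and this is a central transition state.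

What moves as the system crosses the saddle point? The mode is a single imaginary frequency of 249i cm-1, and of the stretching of the three forming and breaking bonds in the imaginary mode, C1-Cl9 makes up 78%.

Which way does charge go? In the calculation, partner A has given up 0.35 e of charge at the transition state, and partner B has taken up 0.35 e of charge at the transition state. On the migrating chlorine, the path goes from a charge of -0.07 e on Cl9 at the reactant end of the path to a charge of -0.21 e on Cl9 at the transition state.

Energies come next. Here the level is ωB97M-V/def2-TZVP//B3LYP-D3(BJ)/def2-SVP in the gas phase, energies are told in free energy (low modes after Grimme, 1 M) and a barrier is measured from the complex of the two partners, save where something else is named. What does the bending cost? The electronic distortion energy of partner B at B3LYP-D3(BJ)/def2-SVP in the gas phase, 31.7 kcal/mol, is larger than that of partner A, 19.6 kcal/mol. Opposite those costs stands an electronic interaction energy of -39.7 kcal/mol between the two distorted partners at the transition state at B3LYP-D3(BJ)/def2-SVP in the gas phase.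

How high is the climb? The calculation gives a 22.8 kcal/mol barrier in free energy (low modes after Grimme, 1 M) above the complex of the two partners at ωB97M-V/def2-TZVP//B3LYP-D3(BJ)/def2-SVP in the gas phase. And where does the step end? It closes with a reaction energy that comes to -7.2 kcal/mol in free energy (low modes after Grimme, 1 M) between the minima at the two ends of the path at ωB97M-V/def2-TZVP//B3LYP-D3(BJ)/def2-SVP in the gas phase.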